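The ring of atoms in which the bonds change can be read from the reaction as drawn, `FC(F)(F)/[CH:9]=[CH:2]/[CH:5]=[CH2:6].CN(C)C(=O)C[CH:1]=[O:3]>>CN(C)C(=O)C[C@@H:1]1[C@H:9](C(F)(F)F)[CH:2]=[CH:5][CH2:6][O:3]1`. As drawn, from left to right, this step is a hetero-Diels-Alder reaction of a diene with a heterodienophile. C9 carries the trifluoromethyl group, and C6 is the methylene end of the chain of four carbons. C1 and O3 are the aldehyde carbon and oxygen of the second molecule, which also bears the dimethylamide group. C9-C1 forms, and C6-O3 forms in the same step. C2-C5 rises to a double bond. C9-C2 drops to a single bond, C5-C6 drops to a single bond and C1-O3 drops to a single bond. At the saddle point, C9, C2, C5, C6, O3 and C1 make up a ring of six reacting atoms, and the transition state is endo.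

The saddle point and the minima on both sides were optimised at B3LYP-D3(BJ)/def2-SVP, and each further level is a single point on those geometries. How high is the barrier at each level, and what reaction energy comes with it? By how much does each barrier differ from the value at the level of the optimisation?

Unless something else is named, an energy here is an electronic energy at B3LYP-D3(BJ)/def2-SVP in the gas phase and a barrier is counted from the separated molecules. The calculation gives an 18.8 kcal/mol barrier above the separated molecules, in electronic energy at B3LYP-D3(BJ)/def2-SVP in the gas phase. For the two sides of the step, it yields a -29.3 kcal/mol reaction energy between the separate, relaxed molecules of the two sides, in electronic energy at B3LYP-D3(BJ)/def2-SVP in the gas phase.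

Two single points keep the density functional of the optimisation and vary the basis set. The first of them returns an 18.1 kcal/mol barrier above the separated molecules, in electronic energy at B3LYP-D3(BJ)/6-31G(d)//B3LYP-D3(BJ)/def2-SVP in the gas phase. Beside this barrier stands a -28.6 kcal/mol reaction energy between the separate, relaxed molecules of the two sides, in electronic energy at B3LYP-D3(BJ)/6-31G(d)//B3LYP-D3(BJ)/def2-SVP in the gas phase. From B3LYP-D3(BJ)/def2-SVP to B3LYP-D3(BJ)/6-31G(d)//B3LYP-D3(BJ)/def2-SVP the barrier, counted from the separated molecules, moves by 0.7 kcal/mol: the two values count as about the same; both barriers are in electronic energy in the gas phase.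

The second basis set brings a 24.4 kcal/mol barrier above the separated molecules, in electronic energy at B3LYP-D3(BJ)/def2-TZVP//B3LYP-D3(BJ)/def2-SVP in the gas phase. This single point has a -20.0 kcal/mol reaction energy between the separate, relaxed molecules of the two sides, in electronic energy at B3LYP-D3(BJ)/def2-TZVP//B3LYP-D3(BJ)/def2-SVP in the gas phase. From B3LYP-D3(BJ)/def2-SVP to B3LYP-D3(BJ)/def2-TZVP//B3LYP-D3(BJ)/def2-SVP the barrier, counted from the separated molecules, rises by 5.6 kcal/mol; both barriers are in electronic energy in the gas phase.

A different density functional enters in the next two single points. With the first basis set, the computed value is a 20.6 kcal/mol barrier above the separated molecules, in electronic energy at M06-2X/6-31G(d)//B3LYP-D3(BJ)/def2-SVP in the gas phase. The two sides of the step then differ by a -36.8 kcal/mol reaction energy between the separate, relaxed molecules of the two sides, in electronic energy at M06-2X/6-31G(d)//B3LYP-D3(BJ)/def2-SVP in the gas phase. From B3LYP-D3(BJ)/def2-SVP to M06-2X/6-31G(d)//B3LYP-D3(BJ)/def2-SVP the barrier, counted from the separated molecules, rises by 1.8 kcal/mol; both barriers are in electronic energy in the gas phase.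

The second basis set with this density functional leads to a 24.0 kcal/mol barrier above the separated molecules, in electronic energy at M06-2X/6-311+G(d,p)//B3LYP-D3(BJ)/def2-SVP in the gas phase. The same single point supplies a -31.7 kcal/mol reaction energy between the separate, relaxed molecules of the two sides, in electronic energy at M06-2X/6-311+G(d,p)//B3LYP-D3(BJ)/def2-SVP in the gas phase. From B3LYP-D3(BJ)/def2-SVP to M06-2X/6-311+G(d,p)//B3LYP-D3(BJ)/def2-SVP the barrier, counted from the separated molecules, rises by 5.2 kcal/mol; both barriers are in electronic energy in the gas phase.

The series ends with a third density functional. Here the calculation arrives at a 25.2 kcal/mol barrier above the separated molecules, in electronic energy at ωB97M-V/def2-TZVP//B3LYP-D3(BJ)/def2-SVP in the gas phase. For the whole step, this single point gives a -30.0 kcal/mol reaction energy between the separate, relaxed molecules of the two sides, in electronic energy at ωB97M-V/def2-TZVP//B3LYP-D3(BJ)/def2-SVP in the gas phase. From B3LYP-D3(BJ)/def2-SVP to ωB97M-V/def2-TZVP//B3LYP-D3(BJ)/def2-SVP the barrier, counted from the separated molecules, rises by 6.4 kcal/mol; both barriers are in electronic energy in the gas phase.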